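Study note on a single step: `n1c(c2n[n:2]n(CC)c(n2c1)=O)C(N)=O.[CH2:3](c1ccc(cc1)F)[Br:5]>>c1([CH2:3][n+:2]2n(c(n3cnc(c3n2)C(N)=O)=O)CC)ccc(cc1)F.[Br-:5]`.

The forecaster's first thought was that two neutral partners would become a cation and a bromide anion. It reasoned that N2 would attack C3 from the back while bromide left. As drawn, the step is a halide displacement at carbon by the ring nitrogen of a pyridine-type ring. As drawn, N2 is a ring nitrogen of the substrate, and C3 is the benzylic carbon of the fluorobenzyl bromide, bonded to Br5. N2-C3 forms and C3-Br5 breaks.

The forecaster reasoned that the separating charges would be paid for only by their attraction within the developing ion pair, so it expected this to weigh on the barrier. The forecaster judged N2 a poor nucleophile. It reasoned that the lone pair of N2 would be drawn on by the electron-poor fused ring, the ring carbonyl and the carboxamide group. Alkylation should also disrupt the delocalisation of the ring and put positive charge next to the nitrogen carrying the ethyl group. The forecaster expected the benzylic carbon to help somewhat, with the aromatic ring stabilising a cation-like centre at C3. Bromide was thought to be a good leaving group. These features should lower the barrier against a simple alkyl bromide, but they should not offset the weak nucleophile and the charge separation.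

On the geometry, the forecaster expected C3-Br5 to be strongly stretched. It reasoned that N2-C3 would be fairly advanced but long because the benzylic centre would be loose and the nucleophile would bind weakly.

Both geometries and energies were produced by OrbMol v2 (a neural network potential). Barriers count from the partners' complex, as gas-phase free energy (low modes after Grimme, 1 atm and 298 K), except where stated. For this step the computation gives a barrier of 45.6 kcal/mol. The blind forecast of 35.0 kcal/mol for the barrier lies 10.6 kcal/mol under the calculated value. The path started from one initial conformer.

Next, the two bonds of the step. GFN2-xTB provided charges and Wiberg bond orders. Take the forming bond. The product side has N2-C3 of length 1.50 Å at the path's end. The saddle point has N2-C3 of length 1.80 Å in the transition state. The guess of 2.05 Å for N2-C3 is 0.25 Å longer than the calculated value. Alongside it stands an N2-C3 bond order of 0.58.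

Now the bond to bromine. The saddle point carries a C3-Br5 bond order of 0.19. The reactant side has a C3-Br5 distance of 1.96 Å in the path's first minimum, and the computed saddle point has C3-Br5 at 2.77 Å at the transition state. The guess of 2.65 Å for C3-Br5 is 0.12 Å shorter than the calculated value. The potential approximates ωB97M-V in def2-TZVPD.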